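What happens in `CC[N:1]([C:5](C)=[O:8])[Si:9](C)(C)C>>CC/[N:1]=[C:5](\C)[O:8][Si:9](C)(C)C`, and what barrier does the calculation give for it?

Si9-O8 has to be made and Si9-N1 has to be broken. As drawn, from left to right, this step is a 1,3-shift of a silyl group from nitrogen to oxygen. Start with the reactant. It is an amide whose nitrogen, N1, carries three groups: an ethyl group, the acetyl carbon C5, and a trimethylsilyl group attached through Si9. C5 bears a methyl group and is drawn double-bonded to O8, which has no other neighbour. Si9 bears three methyl groups besides N1. The atoms N1, C5 and O8 form a three-atom chain, and the silyl group stands on N1 at one end of it. N1 and O8 are both joined to C5 and share no bond with each other. The product is a silyl imidate, with the silyl group on O8 at the other end of the chain. C5-O8 drops to a single bond. N1-C5 rises to a double bond, and N1 now bears the ethyl group and that double bond alone.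

The geometries come from B3LYP-D3(BJ)/def2-SVP; the barriers, electronic energies in the gas phase, count from the reactant at its lowest located minimum. This step's barrier is 17.9 kcal/mol at B3LYP-D3(BJ)/def2-SVP and 17.2 kcal/mol at B3LYP-D3(BJ)/def2-TZVP: it moves by -0.7 kcal/mol. Its class, 185 steps computed alike, has a median of -0.5 kcal/mol for that change, with eight of ten from -0.9 kcal/mol to -0.2 kcal/mol: this step lies inside that span. Take the barrier at B3LYP-D3(BJ)/def2-SVP of a next step computed alike and add the median of its class; the barrier at B3LYP-D3(BJ)/def2-TZVP should lie within 0.4 kcal/mol of that: the sum lay that near in eight of ten or more of the steps counted. This step's own barriers, 17.9 kcal/mol at B3LYP-D3(BJ)/def2-SVP and 17.2 kcal/mol at B3LYP-D3(BJ)/def2-TZVP, differ by 0.7 kcal/mol; adding the median gives 17.4 kcal/mol and leaves 0.2 kcal/mol: within the allowance. This step belongs to the 185 steps counted.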